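The ring of atoms in which the bonds change comes from the two molecules of this reaction: `[N-:9]=[N+:8]=[O:6].COC(=O)[C:1]1=[CH:2]C(=O)C=CC1=O>>COC(=O)[C@:1]12C(=O)C=CC(=O)[C@H:2]1[N:9]=[N:8][O:6]2`. At the saddle point it has five members: O6, N8, N9, C2 and C1.

As drawn, from left to right, this step is a 1,3-dipolar cycloaddition of nitrous oxide to an alkene.

What are the two molecules? One is nitrous oxide, a chain of three atoms with N8 in the middle. As drawn, N9 at one end bears a formal negative charge, N8 bears a formal positive charge, and double bonds join N9 to N8 and N8 to O6. The other molecule is a benzoquinone: a six-membered carbon ring with two ketone groups para to each other and two carbon-carbon double bonds.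

Which double bond of the quinone reacts? It is the one between C1 and C2. C1 carries a methyl ester group and is bonded to one ketone carbon; C2 carries a hydrogen and is bonded to the other ketone carbon. The second carbon-carbon double bond of the ring, with a hydrogen on each of its carbons, stands outside the reacting atoms.

Which end of the chain goes to which carbon? O6 goes to C1, the carbon with the ester group, and N9 goes to C2, the carbon with the hydrogen. Two bonds form: O6-C1 and N9-C2. C1-C2 drops to a single bond, and O6-N8 drops to a single bond. N9-N8 is drawn as a double bond on both sides of the arrow.

What is new in the product? A new ring closes through O6, N8, N9, C2 and C1, fused to the six-membered carbon ring along C1-C2. C1 now bears O6 beside its ester group, and C2 bears N9 beside its hydrogen; both are drawn as stereocentres. The formal charges of nitrous oxide are gone.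

B3LYP-D3(BJ)/def2-SVP, gas phase, for energies, geometries and harmonic frequencies alike; in this class two molecules meet at the saddle point, and both barriers count from the separated molecules. The energy that vibrations keep at absolute zero, the zero-point energy, differs between starting point and saddle point: that difference is added. 26.2 kcal/mol in electronic energy, 26.8 kcal/mol with zero-point energy: a correction of +0.6 kcal/mol. Four in five of 76 counted reactions of the class show a correction from +0.5 kcal/mol to +1.1 kcal/mol, median +0.8 kcal/mol. Adding 0.8 kcal/mol to the electronic barrier of each of these reactions gave the one with zero-point energy to within 0.3 kcal/mol in at least four cases in five: the margin to keep. Here: 27.0 kcal/mol by the sum, 26.8 kcal/mol by the calculation: 0.2 kcal/mol apart, inside the margin.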